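Here is what I have in front of me: `CC(C)(C)c1cc[c:4]([N+:9]#[C-:1])cc1>>CC(C)(C)c1cc[c:4]([C:1]#[N:9])cc1`. I read the left side. A six-membered benzene ring carries two groups, para to each other, and hydrogen on the other four ring positions. One group is a tert-butyl group: a quaternary carbon with three methyl groups. The other is an isocyano group, and it sits on C4. C4 is a ring carbon bonded to N9. N9 carries a formal plus charge. C1 is the terminal atom, bonded to N9 alone, and it carries a formal minus charge. That settles the left side.

Now the right side. The ring and the tert-butyl group look the same as drawn. C4 is now bonded to C1, and N9 is the terminal atom. This is a cyano group, and it is drawn with no formal charges. As drawn, from left to right, this step is a rearrangement of an isocyanide to a nitrile.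

I list the changes. C4-C1 forms. C4-N9 breaks. C1 and N9 are joined by a triple bond as drawn on both sides, so I leave that link alone and keep my eyes on C4. Two bonds to follow, then, and both of them meet at the same ring carbon.

Three things are open. Where does the transition state lie? How high is the barrier? And do the two bonds change together or one after the other? I will walk the path from the reactant end and take each question as I reach it.

I fix my terms now. What follows is electronic energy at B3LYP-D3(BJ)/def2-SVP in the gas phase wherever nothing else is named, with each barrier counted from the minimum at the reactant end of the path. Bond orders are Wiberg bond orders in the IAO basis and charges are IAO charges.

The place to look is C4, with its two neighbours C1 and N9. At 2% of the stretch of the path in which the bonds change the electronic energy at B3LYP-D3(BJ)/def2-SVP in the gas phase is 19.5 kcal/mol above the minimum at the reactant end of the path, with C4-C1 at 2.29 Å (bond order 0.05), C4-N9 at 1.42 Å (0.97).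

Next I want the top of the climb. Where on the path is it? The transition state comes at 64% of the stretch of the path in which the bonds change. Judged by how far the bond changes have come, the transition state is late.

Good, that question is closed. How high is the top? The calculation gives a barrier of 42.0 kcal/mol in electronic energy above the minimum at the reactant end of the path at B3LYP-D3(BJ)/def2-SVP in the gas phase. Beside it I set a barrier of 37.1 kcal/mol in electronic energy above the minimum at the reactant end of the path at ωB97M-V/def2-TZVP//B3LYP-D3(BJ)/def2-SVP in the gas phase.

What do the two bonds at C4 look like at the saddle point? The optimised structure has this answer: at 64% of the stretch of the path in which the bonds change the electronic energy at B3LYP-D3(BJ)/def2-SVP in the gas phase is 42.0 kcal/mol above the minimum at the reactant end of the path, with C4-C1 at 1.63 Å (bond order 0.70), C4-N9 at 1.79 Å (0.44).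

One question remains, the one on how the two changes relate. Do they run together or one after the other? I take each bond in turn. C4-C1 is half changed at 53% of the stretch of the path in which the bonds change, and C4-N9 is half changed at 57% of that stretch. Along the path the bonds change in one stage.

Then I go past the top and look at C4 once more, with the same two neighbours in view. At 96% of the stretch of the path in which the bonds change the electronic energy at B3LYP-D3(BJ)/def2-SVP in the gas phase is 23.4 kcal/mol above the minimum at the reactant end of the path, with C4-C1 at 1.49 Å (bond order 0.99), C4-N9 at 2.20 Å (0.06). At 96% of that stretch the path is not yet at its end: the energy there lies 42.9 kcal/mol above the minimum at the product end of the path. Overall, the calculation gives a reaction energy of -19.5 kcal/mol in electronic energy between the minima at the two ends of the path at B3LYP-D3(BJ)/def2-SVP in the gas phase.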